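The forecaster thought first of a cycloaddition in which both new bonds would be made in one transition state, though it expected them to differ in extent. What do the drawn structures themselves say? Partner A is `[CH2:1]=[N+:7]=[N-:6]`, which bears C1, N6 and N7, and partner B is `[CH2:8]=[C:3](OC(C)=O)C(=O)OC`, which bears C3 and C8. C1 is a methylene carbon and N6 is the terminal nitrogen of the same molecule. C3 carries an ester group and an acetoxy group, and C8 is a plain methylene end. C1-C3 forms and N6-C8 forms, so a five-membered ring closes.

The forecaster reasoned that the ester group would pull electron density from C3 and that the acetoxy group would push it back. To the forecaster C3 should therefore be an awkward place for C1 to attack, and it expected the climb to exceed that of a simple acrylate. It thought that counting from a weakly bound complex would add something on top. On geometry the forecaster argued that the contact at the substituted carbon should stay long, while it expected the terminal nitrogen to come closer to the open methylene. The forecaster pictured a ring already taking form with both bonds still short of their final lengths, and it would have called such a transition state central.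

What has to be known first is where the two contacts stand at the saddle point. The optimised structure has C1-C3 at 2.24 Å at the transition state. On that carbon-carbon distance, the forecast of 2.40 Å for C1-C3 is 0.16 Å longer than the calculated value. And the other contact? In the same geometry one finds N6-C8 at 2.18 Å. The forecast of 2.25 Å for N6-C8 is 0.07 Å longer than the calculated value and counts as a hit.

Lengths alone do not tell how much bonding is present, and a definition is needed before going on: by bond order is meant the Wiberg bond order in the IAO basis, by charge the IAO charge, at B3LYP-D3(BJ)/def2-SVP. With that settled, the question is how the two forming bonds compare, and the answer is that the bond order of C1-C3 at the transition state, 0.32, and that of N6-C8, 0.36, are about the same. How much of the whole change is that? On average the two forming bonds stand at 35% of their change in bond order at the transition state. Is there any sign of a second stage along the way? Following the path from the saddle point, the path has a single stage, and along the path N6-C8 and C1-C3 change together. As to the place of the saddle point on that path, the blind forecast that the transition state would be central does not hold: this is an early transition state.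

The height of the climb remains, and an energy means nothing until its convention is fixed: what follows is electronic energy at ωB97M-V/def2-TZVP on geometries from B3LYP-D3(BJ)/def2-SVP in the gas phase wherever nothing else is named, with each barrier counted from the complex of the two partners. What does it cost to bend each molecule into shape, and what comes back from their contact? In the decomposition, the 20.0 kcal/mol of electronic energy to distort partner A, the 8.4 kcal/mol of electronic energy to distort partner B and the electronic interaction energy of -17.6 kcal/mol between them add up to the barrier of 10.8 kcal/mol in electronic energy above the separated molecules at B3LYP-D3(BJ)/def2-SVP in the gas phase. That figure has its own starting point and its own method. For the climb itself the calculation gives an 18.2 kcal/mol barrier in electronic energy above the complex of the two partners at ωB97M-V/def2-TZVP//B3LYP-D3(BJ)/def2-SVP in the gas phase. Set against this number, the blind forecast of 17.0 kcal/mol for the barrier in electronic energy above the complex of the two partners at ωB97M-V/def2-TZVP//B3LYP-D3(BJ)/def2-SVP in the gas phase lies 1.2 kcal/mol under the calculated value and counts as a hit.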